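Which bonds have to be made and broken in `CCC[S:5][O:8][CH2:2][C:9]#[CH:1]>>CCC[S@:5]([CH:1]=[C:9]=[CH2:2])=[O:8]`? C1-S5 is the bond to be made, and C2-O8 is the bond to be broken. As drawn, from left to right, this step is a [2,3]-sigmatropic rearrangement of a propargylic sulfenate to an allenyl sulfoxide.

What is the reactant? It is an open chain with no ring. A propyl group sits on S5, and S5 has one further bond, a single bond to O8. O8 is joined to C2, a methylene carbon, and C2 is joined to C9. C9 is bonded by a triple bond to C1, the terminal carbon, which bears one hydrogen. S5 and C1 are linked through three atoms: O8, C2 and C9.

Which atoms take part? Five atoms carry every change: S5, O8, C2, C9 and C1. The propyl group is no part of them. It is bonded to S5 on both sides of the arrow, and no bond within it changes. At the saddle point these reacting atoms form a ring of five atoms.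

Which other bonds change, as drawn? Three bonds between labelled atoms change their order. C9-C2 rises to a double bond. O8-S5 rises to a double bond. C1-C9, a triple bond in the reactant, is a double bond in the product.

What is new in the product? S5 now bears three groups: the propyl group, O8 as a doubly bonded oxygen, and C1. It is drawn with a defined configuration, which S5 in the reactant does not have. No hydrogen moves: C1 bears one and C2 bears two, and C2 is now a methylene end with no bond to oxygen.

Barriers from the reactant at its lowest located minimum, in electronic energy, in the gas phase, on geometries optimised at B3LYP-D3(BJ)/def2-SVP.

This step's barrier is 24.5 kcal/mol at M06-2X/def2-TZVP and 22.5 kcal/mol at ωB97M-V/def2-TZVP: it moves by -2.0 kcal/mol. Of its class 65 steps are computed alike: for them that move has a median of -1.8 kcal/mol, and eight of ten lie between -2.5 kcal/mol and -1.5 kcal/mol: this step lies inside that span. The barrier at M06-2X/def2-TZVP with the class's median added came within 0.7 kcal/mol of the barrier at ωB97M-V/def2-TZVP in eight of ten or more of these steps: allow for as much on a next step of the class. This step's own sum, 22.7 kcal/mol, misses its barrier at ωB97M-V/def2-TZVP by 0.2 kcal/mol: within the allowance; without the median added the miss is 2.0 kcal/mol; this step is one of the 65 steps counted.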